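Look at what sits on the ring in this step: `C[c:5]1[cH:1][n:6][c:9](N)[nH:3]1>>[H]/[N:3]=[C:5](\C)[CH:1]1[N:6]=[C:9]1N`. The steps of its class are taken from two public data sets and computed anew: those in which the same pattern of bonds between the same elements forms, breaks and changes in order.

What do you see on the reactant? It is an imidazole, a five-membered ring of three carbons and two nitrogens. C5 carries the methyl group, C9 carries the amino group, and C1 carries one hydrogen. N3 stands between C5 and C9 and bears a hydrogen; N6 stands between C1 and C9 and bears none. All the ring atoms have labels, while the methyl and amino groups stand outside the ring, each on a labelled carbon.

Which bonds must change? The ring opens at nitrogen: N3-C9 breaks. What closes? C9-C1 forms, a new bond between the two ring carbons that border N6. Three bonds change order in the same step. C5-C1 drops to a single bond, C1-N6 drops to a single bond, and N3-C5 rises to a double bond. Does any hydrogen change its atom? As drawn, none does: the hydrogen on C1 and the hydrogen on N3 each stay where they are.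

What is new in the product? It holds an azirine, a three-membered ring of C1, N6 and C9. C9 now bears the amino group and a double bond to N6 inside that ring, and C1 bears the open chain through C5, which ends in an imine at N3.

And at the saddle point? There, four of the five labelled atoms form a ring, and a bond that changes lies outside it.

Geometries from B3LYP-D3(BJ)/def2-SVP; on them electronic energies in the gas phase, barriers from the minimum at the reactant end of the path. The barrier of this step: 89.1 kcal/mol at M06-2X/def2-TZVP; 88.5 kcal/mol at ωB97M-V/def2-TZVP; the move, -0.6 kcal/mol. That move has a median of -1.0 kcal/mol in its class (52 steps computed alike) and runs from -1.5 kcal/mol to -0.6 kcal/mol in eight of ten: this step lies at the upper edge of that span. In eight of ten or more of these steps the class's median, added to the barrier at M06-2X/def2-TZVP, gave the barrier at ωB97M-V/def2-TZVP to within 0.5 kcal/mol: on a next step of the class computed alike allow for that much. For this step the sum is 88.1 kcal/mol and the barrier at ωB97M-V/def2-TZVP 88.5 kcal/mol: 0.4 kcal/mol apart, within the allowance; taken as it is, the barrier at M06-2X/def2-TZVP misses that at ωB97M-V/def2-TZVP by 0.6 kcal/mol; this step is itself among the 52 steps counted.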